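`CCOC(=O)/[CH:9]=[CH:2]/[O:5][CH2:3][C:8]#[CH:4]>>CCOC(=O)[C@H:9]([CH:4]=[C:8]=[CH2:3])[CH:2]=[O:5]`

`CC(=O)O/[CH:9]=[CH:2]/[O:5][CH2:3][C:8]#[CH:4]>>CC(=O)O[C@H:9]([CH:4]=[C:8]=[CH2:3])[CH:2]=[O:5]`

The two reactions drawn here belong to one class: read from left to right, each is a propargyl Claisen-type [3,3]-sigmatropic rearrangement to an allene.

The single change between the two structures is the group on C9. In the ethoxycarbonyl member that group is an ethyl ester, joined to C9 through its carbonyl carbon. In the acetoxy member it is an acetate, joined to C9 through an oxygen atom. The rest of the two reactants is the same. Each has a double bond C9-C2, with C2 carrying O5. O5 in turn carries the propargyl chain: C3 is a methylene carbon bonded to C8, and C8 is joined by a triple bond to C4, the alkyne end, which bears a hydrogen. Each reactant is therefore a propargyl ether of an enol.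

In both members, the new bond C9-C4 forms and O5-C3 breaks. C9-C2 drops to a single bond and C2-O5 rises to a double bond. C3-C8 rises to a double bond, and C8-C4 goes from triple to double. The varied group therefore sits directly on an atom that gains a bond. Each product has an aldehyde at C2 and O5 and an allene along C4, C8 and C3. Its C9 bears a hydrogen, the aldehyde carbon, the allene end C4 and the varied group.

Two barriers that lie 1.0 kcal/mol or less apart count as too close to call; every barrier below is an electronic energy at B3LYP-D3(BJ)/def2-SVP; the two barriers have one kind of zero: the reactant at its lowest located minimum; each structure is the one optimised in the gas phase, and the solvent model is laid on it by a single point.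

In the gas phase one finds a barrier of 30.2 kcal/mol for the ethoxycarbonyl member and of 25.1 kcal/mol for the acetoxy member: the acetoxy member has the lower one, by 5.1 kcal/mol.

For the ethoxycarbonyl member the barrier in a conductor-like polarizable continuum model of acetonitrile is 30.6 kcal/mol, for the acetoxy member it is 25.8 kcal/mol, a gap of 4.8 kcal/mol with the acetoxy member as the lower.

With the change of medium the ethoxycarbonyl member's barrier moves by +0.4 kcal/mol and the acetoxy member's by +0.7 kcal/mol: the gap (the acetoxy member's barrier less the ethoxycarbonyl member's) goes from -5.1 kcal/mol to -4.8 kcal/mol and so moves by 0.3 kcal/mol.

Among 79 counted pairs that 54 reactions of the class form, 0.5 kcal/mol is the median size of a barrier's move and 0.4 kcal/mol that of a gap's; eight of ten gaps move by 0.7 kcal/mol or less; where the gap is called in the gas phase, in 64 pairs, the order holds in the conductor-like model of acetonitrile in 62, turns in none and is too close to call in 2; the count holds this pair too.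

Should a further pair of this class come up, the gap in the conductor-like model of acetonitrile is estimated as the gap in the gas phase, plus or minus 0.7 kcal/mol in eight cases of ten; a single barrier moves further, though by less than twice as much: 0.5 kcal/mol in the median against 0.4 kcal/mol; how true the continuum model is lies outside these numbers.

This pair's own move of the gap, 0.3 kcal/mol, lies within the 0.7 kcal/mol of eight in ten; and the order stands: the lower barrier is the acetoxy member's in the gas phase and in the conductor-like model of acetonitrile.

How often such an estimate holds was counted on some computed cases of the class; for further cases it may hold less often.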